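The forecaster thought first of an electron-rich dipole meeting an alkene. I write the step down as drawn: `C[C:4]#[N+:3][CH2-:5].C/[CH:2]=[CH:7]\C1CCC1>>C[C:4]1=[N:3][CH2:5][C@H:2](C)[C@@H:7]1C1CCC1`.

As drawn, from left to right, this step is a 1,3-dipolar cycloaddition of a nitrile ylide to an alkene.

Partner A is `[CH2-:5][N+:3]#[C:4]C`, which bears N3, C4 and C5, and partner B is `C/[CH:2]=[CH:7]\C1CCC1`, which bears C2 and C7.

I read the drawing before anything else. In partner A, N3 stands in the middle of three atoms. C4 is joined to N3 by a triple bond and carries a methyl group. C5 is a methylene end and bears the formal negative charge, while N3 bears the formal positive charge. In partner B, C2 carries a methyl group and C7 carries the cyclobutyl ring. The two groups are cis across the double bond. The product is a five-membered ring with a carbon-nitrogen double bond in it. Two bonds form: C4-C7 and C5-C2. C7-C2 drops to a single bond. That much I can commit to from the structures alone.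

Now I follow the reasoning, one step at a time. The forecaster reasoned that the filled orbital of the dipole would be concentrated on C5, which is probably mistaken, since in a simple nitrile ylide that orbital is usually at least as large on the nitrile carbon, C4. It thought this orbital would drive the approach to an alkene with only alkyl groups on it. From that, C5-C2 should be clearly shorter at the transition state, and C4-C7 should stay longer. The forecaster argued that the substituents would push the same way. It pictured C4 with its methyl group meeting C7 with its cyclobutyl ring. It pictured the unsubstituted C5 meeting C2 with only a methyl group. That pairing should keep C4-C7 the longer of the two.

Next comes the height. The forecaster judged that an alkene lacking polarization would give a moderate electronic barrier. It reasoned that two molecules becoming one would add an entropic cost on top in free energy. The forecaster inferred its barrier from these two terms.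

Last comes the position of the saddle point. The forecaster expected a strongly exothermic step, since a high-energy dipole and a pi bond would become two sigma bonds and a stable cyclic imine. It concluded that the transition state should be early, with both forming bonds still long.

Now the calculation. The level is ωB97X-D/def2-TZVP//B3LYP-D3(BJ)/def2-SVP in the gas phase, the energies are given in free energy (low modes after Grimme, 1 atm) and a barrier is counted from the separated molecules, unless something else is named.

I want the height split into its parts. The 11.1 kcal/mol of electronic energy to distort partner A, the 5.4 kcal/mol of electronic energy to distort partner B and the electronic interaction energy of -11.7 kcal/mol between them add up to the barrier of 4.8 kcal/mol in electronic energy above the separated molecules at B3LYP-D3(BJ)/def2-SVP in the gas phase.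

Of the two partners, the electronic distortion energy of partner B at B3LYP-D3(BJ)/def2-SVP in the gas phase, 5.4 kcal/mol, is smaller than that of partner A, 11.1 kcal/mol.

I move to free energy. The calculation gives a barrier of 22.5 kcal/mol in free energy (low modes after Grimme, 1 atm) above the separated molecules at ωB97X-D/def2-TZVP//B3LYP-D3(BJ)/def2-SVP in the gas phase.

The blind forecast of 23.0 kcal/mol for the barrier in free energy (low modes after Grimme, 1 atm) above the separated molecules at ωB97X-D/def2-TZVP//B3LYP-D3(BJ)/def2-SVP in the gas phase was 0.5 kcal/mol too high, which counts as a hit.

For the step from end to end, I note a reaction energy that comes to -55.6 kcal/mol in free energy (low modes after Grimme, 1 atm) between the separate, relaxed molecules of the two sides at ωB97X-D/def2-TZVP//B3LYP-D3(BJ)/def2-SVP in the gas phase.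

I turn to the geometry. The path runs in one stage.

I take C4-C7. The optimised path has a C4-C7 distance of 1.53 Å at the product end of the path and a C4-C7 distance of 2.45 Å at the transition state.

The forecast of 2.45 Å for C4-C7 was exactly right, which counts as a hit.

Now the other new bond. The path has a C5-C2 distance of 1.55 Å at the product end of the path and a C5-C2 distance of 2.47 Å at the transition state.

The forecast of 2.15 Å for C5-C2 was 0.32 Å too short.

Side by side at the saddle point, C4-C7 at the transition state, 2.45 Å, and C5-C2, 2.47 Å, are about the same.

I need a measure of bonding next. By bond order is meant the Wiberg bond order in the IAO basis, by charge the IAO charge, at B3LYP-D3(BJ)/def2-SVP.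

The new bonds at the saddle point show a C4-C7 bond order of 0.23 at the transition state and a C5-C2 bond order of 0.24.

The two bonds of the old framework show a C7-C2 bond order of 1.65 and a C5-N3 bond order of 1.44.

I check the charges atom by atom. On the carbons of partner A the path has a charge of -0.06 e on C4 at the reactant end of the path and a charge of 0.04 e on C4 at the transition state.

At the methylene end it has a charge of -0.29 e on C5 at the reactant end of the path and a charge of -0.25 e on C5 at the transition state.

On partner B, C7 has a charge of -0.14 e on C7 at the reactant end of the path and a charge of -0.15 e on C7 at the transition state.

Its neighbour has a charge of -0.14 e on C2 at the reactant end of the path and a charge of -0.16 e on C2 at the transition state.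

Now I measure the distance covered. The saddle point has a synchronicity of 0.97 at the transition state.

C4-C7 has covered 23% of the way to its product bond order at the transition state, and C5-C2 has covered 25% of the way to its product bond order.

C5-C2 and C4-C7 are about equally far along at the transition state.

The two forming bonds have made 24% of their change in bond order on average at the transition state.

On the position of the saddle point, the blind forecast that the transition state would be early holds: the saddle point is early.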